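For the step `c1(c2c(n(C[C@H](CSc3ccccc3O)[OH:9])c1C)cccc2)C.CN(C)c1cc[n+:2]([C:3](=O)C)cc1.C(C)(C([O-:7])=O)C>>C[C:3]([O:9][C@H](Cn1c2c(c(c1C)C)cccc2)CSc1ccccc1O)=O.CC(C([OH:7])=O)C.N(c1cc[n:2]cc1)(C)C`, how high is the barrier and how long are the changing bonds at the transition state?

The three drawn reactants are the substrate `Cc1n(c2c(c1C)cccc2)C[C@H](CSc1ccccc1O)[OH:9]`, the acetyl dimethylaminopyridinium `CN(C)c1cc[n+:2](cc1)[C:3](C)=O` and the isobutyrate `C(C)(C)C([O-:7])=O`. In the substrate, O9 carries H9 on a secondary carbon, and the two methylene neighbours of that carbon are bonded to a ring nitrogen and to a sulfur. A second hydroxyl group stands on the benzene ring attached to the sulfur, and it takes no part in the bonds that change. In the acetyl dimethylaminopyridinium, the acetyl carbon C3 is bonded to the ring nitrogen N2, which bears the formal positive charge. In the isobutyrate, O7 bears the formal negative charge. The O9-C3 and H9-O7 bonds form, while the C3-N2 and O9-H9 bonds break. The products are the acetate ester of the substrate, isobutyric acid and neutral dimethylaminopyridine.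

In kind, the step is an acyl transfer from an acyl pyridinium ion to an alcohol, with a carboxylate taking the proton.

The forecaster was shown the structures, the changing bonds, the method and what was asked, but no number. The forecaster expected the reactants to form a tight ion pair with the carboxylate at the hydroxyl group. It reasoned that the step would neutralise charge and that no separation of charge would be needed. The forecaster thought the acyl pyridinium a very strong acylating agent with a weak C3-N2 bond. It reasoned that the carboxylate would make O9 more nucleophilic as H9 moved. The dimethylamino group should make the cation a slightly poorer electrophile, and the pyridine should remain an excellent leaving group. The forecaster expected the barrier to be mainly the cost of pyramidalising the carbonyl and of losing some ion pair attraction. The forecaster pictured a transition state with C3 nearly tetrahedral and H9 largely moved to O7. It reasoned that such an adduct would hold the pyridine leaving group only weakly. The forecaster expected C3-N2 to be stretched at the saddle point and O9-C3 to be fairly advanced but long.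

OrbMol v2 (a neural network potential) supplied both energies and geometries. The potential imitates ωB97M-V with def2-TZVPD. A small network taught on like steps at the potential's target DFT level adjusted the electronic energies and left the geometries unchanged. Gas-phase electronic energy is meant, measured from the path's first minimum; in that minimum the molecules lie together as one complex.

The calculation arrives at an activation barrier of 4.7 kcal/mol. The blind guess of 11.0 kcal/mol for the barrier proved 6.3 kcal/mol too high. The step comes with an energy of reaction of -15.1 kcal/mol from the first minimum to the last, with the products together as one complex. The barrier is counted from one arrangement and conformer of the partners, and a lower one is not ruled out.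

Now the transition state. The bond orders are of Wiberg's kind, by GFN2-xTB. Take the proton. The hydroxyl group of the substrate shows an O9-H9 separation of 1.01 Å at the path's reactant end and O9-H9 measuring 1.24 Å at the transition state. The same bond carries an O9-H9 bond order of 0.35. On the carboxylate side, the computed structures show H9-O7 measuring 0.98 Å at the end of the path and H9-O7 measuring 1.18 Å at the saddle point. The transition state also has an H9-O7 bond order of 0.47.

Next is the ester bond, which has O9-C3 at 1.37 Å at the product end of the path. The optimised transition state has an O9-C3 bond order of 0.27 at the saddle and O9-C3 measuring 2.00 Å at the saddle. The forecast of 1.70 Å for O9-C3 came out 0.30 Å too short.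

Last comes the leaving group. Its bond to the acetyl carbon shows a C3-N2 length of 1.48 Å at the reactant end. The saddle point has a C3-N2 bond order of 0.83 at the transition state and C3-N2 measuring 1.52 Å in the transition state. The guess of 1.75 Å for C3-N2 was 0.23 Å too long. Electronic energies hold no zero-point energy, while a hydrogen moves in this step. At the end of this path the pyridine has left the carbon; a shallow tetrahedral adduct on the way is not ruled out at the reference level.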